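Let us put the two structures side by side and read them. The reactant is `c1cc([C:9](/[CH:2]=[CH:8]\[CH:4]=[CH2:3])=[O:7])ccn1`. C9 is a carbonyl carbon, doubly bonded to O7, and it carries a pyridine ring attached through the ring carbon opposite the nitrogen. On its other side C9 is bonded to C2, and from there a chain of four carbons runs out: C2, C8, C4 and the terminal methylene carbon C3. As drawn, the bond between C2 and C8 is double with the cis arrangement, and C3-C4 is the second double bond of the chain. Nothing but hydrogen sits on C2, C8, C4 and C3.

The product is `c1cc([C:9]2=[CH:2][CH:8]=[CH:4][CH2:3][O:7]2)ccn1`. Here O7 is bonded to C3, so a ring closes, and the drawn ring holds five carbons and one oxygen. The pyridine ring still sits on C9 and takes no part in the bond changes as drawn.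

We go through the bonds one by one. C3-O7 forms. C9-O7 drops to a single bond. C2-C9 rises to a double bond. C8-C2 drops to a single bond. C4-C8 rises to a double bond. C3-C4 drops to a single bond. That is one new bond and five bonds that trade places between single and double around the chain.

What do we want to know? How long is C3-O7 at successive places along the path, and what does the energy do there? Where along the path does the transition state lie? Do the six bonds change in one sweep or in separate stages? How high is the barrier?

Two conventions go on the board. One concerns the bonding: by bond order is meant the Wiberg bond order in the IAO basis, by charge the IAO charge. The other concerns the energies: unless something else is named, an energy here is an electronic energy at B3LYP-D3(BJ)/def2-SVP in the gas phase, and a barrier is counted from the minimum at the reactant end of the path.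

Now we walk from the reactant end and keep our eyes on the gap between O7 and the methylene carbon C3. In the calculation, 25% into the stretch of the path in which the bonds change, the electronic energy at B3LYP-D3(BJ)/def2-SVP in the gas phase stands at 14.7 kcal/mol above the minimum at the reactant end of the path; C3-O7 is 2.14 Å long (bond order 0.21).

Where is the top of the hill? According to the computed path, the transition state comes at 43% of the stretch of the path in which the bonds change. In terms of bonding, judged by how far the bond changes have come, the transition state is early. For the new bond itself, C3-O7 is half changed at 52% of the stretch of the path in which the bonds change.

Beyond the top we look at the same contact again, now on the product side. There, 76% into the stretch of the path in which the bonds change, the electronic energy at B3LYP-D3(BJ)/def2-SVP in the gas phase stands at 8.4 kcal/mol above the minimum at the reactant end of the path; C3-O7 is 1.69 Å long (bond order 0.75).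

What about the sequence among the six bonds? Here along the path the bonds change in one stage.

That leaves the height. The path's own level yields a barrier of 16.2 kcal/mol in electronic energy above the minimum at the reactant end of the path at B3LYP-D3(BJ)/def2-SVP in the gas phase. On the same geometries the second level yields a barrier of 16.6 kcal/mol in electronic energy above the minimum at the reactant end of the path at ωB97M-V/def2-TZVP//B3LYP-D3(BJ)/def2-SVP in the gas phase.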